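`CC(C)[C:9]#[N+:4][O-:3].COC[CH:7]=[S:2]`

Student: What does swapping the group on C7 do to this cycloaddition?

Tutor: How high is the barrier for each group on C7, and which other computed quantities differ from member to member? Let us take this patiently, starting from the drawing, and use the methoxymethyl member as our example: `CC(C)[C:9]#[N+:4][O-:3].COC[CH:7]=[S:2]>>COC[C@@H:7]1[O:3][N:4]=[C:9](C(C)C)[S:2]1`.

The first molecule, `CC(C)[C:9]#[N+:4][O-:3]`, is a nitrile oxide. C9 carries a branched side chain and is drawn with a triple bond to N4. N4 bears a formal positive charge, and O3 bears a formal negative charge. The second molecule, `COC[CH:7]=[S:2]`, has a double bond between C7 and S2, and the methoxymethyl group sits on C7.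

Now read across the arrow. Two bonds form: C9-S2 and O3-C7. S2-C7 drops to a single bond. C9-N4 is drawn as a triple bond on the left and as a double bond on the right. The product, `COC[C@@H:7]1[O:3][N:4]=[C:9](C(C)C)[S:2]1`, contains a ring of five atoms: C7, O3, N4, C9 and S2. In the calculation, the reacting atoms of every member also form a ring of five atoms at the transition state.

All four members share this skeleton of change, and the nitrile oxide stays the same throughout. The other three partners are `CC[CH:7]=[S:2]` for the ethyl member, `C[CH:7]=[S:2]` for the methyl member and `[CH2:7]=[S:2]` for the hydrogen member. The varied group therefore sits directly on a reacting atom, C7, which is the atom that ends up bonded to O3.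

We can sort the members by what is drawn. The hydrogen member has two hydrogens on C7, and its product, `CC(C)[C:9]1=[N:4][O:3][CH2:7][S:2]1`, has no stereocentre there. In the other three members, a carbon is attached to C7, and C7 is a stereocentre in the product. Among those three, the methyl group stops at that carbon. The ethyl group continues the chain with another carbon, and the methoxymethyl group continues it with an oxygen.

Does each of these differences show in the climb to the transition state? What follows is electronic energy at ωB97M-V/def2-TZVP on geometries from B3LYP-D3(BJ)/def2-SVP in the gas phase, with each barrier counted from the separated molecules, wherever nothing else is named. Begin with the two members whose chains continue past the first carbon: the barrier in electronic energy above the separated molecules at ωB97M-V/def2-TZVP//B3LYP-D3(BJ)/def2-SVP in the gas phase for the methoxymethyl member, 0.9 kcal/mol, and that for the ethyl member, 1.3 kcal/mol, are about the same. Turning to the remaining pair, the barrier in electronic energy above the separated molecules at ωB97M-V/def2-TZVP//B3LYP-D3(BJ)/def2-SVP in the gas phase for the methyl member, 1.5 kcal/mol, is higher than that for the hydrogen member, -0.1 kcal/mol. The four barriers span a range of 1.6 kcal/mol between the lowest and the highest value of the barrier in electronic energy above the separated molecules at ωB97M-V/def2-TZVP//B3LYP-D3(BJ)/def2-SVP in the gas phase in the series.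

Now take one other quantity at a time, beginning with the reaction energy. Forming the ring in the methoxymethyl series member comes with a reaction energy for the methoxymethyl member of -50.3 kcal/mol in electronic energy between the separate, relaxed molecules of the two sides at ωB97M-V/def2-TZVP//B3LYP-D3(BJ)/def2-SVP in the gas phase. Beside it stands a reaction energy for the ethyl member of -50.2 kcal/mol in electronic energy between the separate, relaxed molecules of the two sides at ωB97M-V/def2-TZVP//B3LYP-D3(BJ)/def2-SVP in the gas phase. Next comes a reaction energy for the methyl member of -49.4 kcal/mol in electronic energy between the separate, relaxed molecules of the two sides at ωB97M-V/def2-TZVP//B3LYP-D3(BJ)/def2-SVP in the gas phase. The calculation then has a reaction energy for the hydrogen member of -50.7 kcal/mol in electronic energy between the separate, relaxed molecules of the two sides at ωB97M-V/def2-TZVP//B3LYP-D3(BJ)/def2-SVP in the gas phase.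

Next, how far apart do O3 and C7 stand at the transition state? The optimised structures have O3-C7 measuring 2.30 Å at the transition state of the methoxymethyl member and O3-C7 measuring 2.30 Å at the transition state of the ethyl member. The remaining two have O3-C7 measuring 2.27 Å at the transition state of the methyl member and O3-C7 measuring 2.26 Å at the transition state of the hydrogen member.

Distances are only part of the answer, and bond orders come next. By bond order is meant the Wiberg bond order in the IAO basis, at B3LYP-D3(BJ)/def2-SVP. Which of the two new bonds has come further in the methoxymethyl member? Here, C9-S2 has made 24% of its change in bond order at the transition state of the methoxymethyl member, and O3-C7 has made 23% of its change in bond order. Put as a plain fact of the calculation, C9-S2 and O3-C7 are about equally far along at the transition state of the methoxymethyl member.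

What about the mean of the two bonds in the ethyl, methyl and hydrogen members? For ethyl, on average the two forming bonds stand at 23% of their change in bond order at the transition state of the ethyl member. For methyl, on average the two forming bonds stand at 24% of their change in bond order at the transition state of the methyl member. For hydrogen, on average the two forming bonds stand at 23% of their change in bond order at the transition state of the hydrogen member.

How evenly do the two new bonds change? Synchronicity is the quantity for this question. Here we meet a synchronicity of 0.99 at the transition state of the methoxymethyl member and a synchronicity of 0.99 at the transition state of the ethyl member. Beside these stand a synchronicity of 1.00 at the transition state of the methyl member and a synchronicity of 0.99 at the transition state of the hydrogen member.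

One question remains: where on the path does the transition state stand? In the calculation, the transition state is early in all four members.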